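I start with what is drawn. `Br[C:9]([CH:8]=[CH2:4])=[CH2:3]` is a chain of four carbons with two double bonds. C3 and C4 are its two methylene ends. C9 carries the bromine and is joined to C3. C8 carries a hydrogen and is joined to C4. Now the partner. `Brc1ccc(C[CH:5]=[O:2])cc1` brings one double bond to the reaction, between C5 and O2. C5 carries a hydrogen and a methylene group. That methylene group is joined to a benzene ring with a bromine on it.

I commit to the event. The two ends of the chain join the two ends of the carbonyl group, and a ring of six atoms closes, five carbons and one oxygen. Two bonds form. The ends can pair in two ways, and that is the fork.

In the meta pairing, C3-C5 forms and C4-O2 forms: `Br[C:9]([CH:8]=[CH2:4])=[CH2:3].Brc1ccc(C[CH:5]=[O:2])cc1>>Brc1ccc(C[C@H:5]2[CH2:3][C:9](Br)=[CH:8][CH2:4][O:2]2)cc1`. In the para pairing, C4-C5 forms and C3-O2 forms: `Br[C:9]([CH:8]=[CH2:4])=[CH2:3].Brc1ccc(C[CH:5]=[O:2])cc1>>Brc1ccc(C[C@H:5]2[CH2:4][CH:8]=[C:9](Br)[CH2:3][O:2]2)cc1`. Either way C8-C9 rises to a double bond. C3-C9 and C4-C8 each drop to a single bond, and C5-O2 drops to a single bond. Each pairing comes in two shapes, endo and exo. At each transition state the reacting atoms form a ring of six atoms. I now have four names: exo meta, endo meta, endo para and exo para.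

What would the structures alone suggest? The forecaster reasoned that the bromine on C9 would build up the largest nucleophilic character at C3. It reasoned that a meta path would profit from better-matched frontier overlap between C3 and the electrophilic C5. The forecaster expected that a para path would lose that advantage. The forecaster reasoned that dispersion between the diene and the aryl ring would favor the compact endo arrangement by a small margin. The forecaster expected that endo would lie slightly below exo in each pair.

Next come the energies. Energies are given in electronic energy at ωB97M-V/def2-TZVP//B3LYP-D3(BJ)/def2-SVP in the gas phase and a barrier is counted from the separated molecules, unless something else is named. The blind forecast that the barriers would rise in the order the endo meta path, the exo meta path, the endo para path and the exo para path holds as far as the calculation tells them apart: in rising order of the barrier in electronic energy above the separated molecules at ωB97M-V/def2-TZVP//B3LYP-D3(BJ)/def2-SVP in the gas phase: the exo meta path, 23.1 kcal/mol, and the endo meta path, 23.4 kcal/mol, about the same; the endo para path, 24.6 kcal/mol, and the exo para path, 25.4 kcal/mol, about the same.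

I look at the meta pair on its own. The barrier in electronic energy above the separated molecules at ωB97M-V/def2-TZVP//B3LYP-D3(BJ)/def2-SVP in the gas phase of the endo meta path and that of the exo meta path lie 0.3 kcal/mol apart, which counts as about the same. The exo meta path and the endo meta path lie too close to name a winner. I set the para paths against the exo meta path. The barrier in electronic energy above the separated molecules at ωB97M-V/def2-TZVP//B3LYP-D3(BJ)/def2-SVP in the gas phase of the endo para path lies 1.5 kcal/mol above that of the exo meta path. The barrier in electronic energy above the separated molecules at ωB97M-V/def2-TZVP//B3LYP-D3(BJ)/def2-SVP in the gas phase of the exo para path lies 2.3 kcal/mol above that of the exo meta path.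

Now the transition states. By bond order is meant the Wiberg bond order in the IAO basis, at B3LYP-D3(BJ)/def2-SVP. I begin with the exo meta path. C3-C5 has covered 48% of the way to its product bond order at the transition state of the exo meta path, and C4-O2 has covered 34% of the way to its product bond order. The endo meta path gets the same look. C3-C5 has covered 45% of the way to its product bond order at the transition state of the endo meta path, and C4-O2 has covered 36% of the way to its product bond order. I cross to the endo para path. C4-C5 has covered 48% of the way to its product bond order at the transition state of the endo para path, and C3-O2 has covered 37% of the way to its product bond order. The exo para path remains. C4-C5 has covered 46% of the way to its product bond order at the transition state of the exo para path, and C3-O2 has covered 38% of the way to its product bond order.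

How evenly do the two new bonds form? For the meta pair I read a synchronicity of 0.82 at the transition state of the exo meta path and a synchronicity of 0.89 at the transition state of the endo meta path. For the para pair I read a synchronicity of 0.87 at the transition state of the endo para path and a synchronicity of 0.90 at the transition state of the exo para path. Where do these saddle points stand along the way? The transition state is central in all four paths.

I go back to the barriers once more, now at the level of the geometries. I start from a barrier on the exo meta path of 17.1 kcal/mol in electronic energy above the separated molecules at B3LYP-D3(BJ)/def2-SVP in the gas phase. Next to it stands a barrier on the endo meta path of 17.2 kcal/mol in electronic energy above the separated molecules at B3LYP-D3(BJ)/def2-SVP in the gas phase. Then comes a barrier on the endo para path of 17.2 kcal/mol in electronic energy above the separated molecules at B3LYP-D3(BJ)/def2-SVP in the gas phase. I finish this round with a barrier on the exo para path of 19.3 kcal/mol in electronic energy above the separated molecules at B3LYP-D3(BJ)/def2-SVP in the gas phase.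

The products are still open. In rising order of the reaction energy in electronic energy between the separate, relaxed molecules of the two sides at ωB97M-V/def2-TZVP//B3LYP-D3(BJ)/def2-SVP in the gas phase: the exo meta path, -30.3 kcal/mol, and the endo meta path, -30.2 kcal/mol, and the exo para path, -29.9 kcal/mol, and the endo para path, -29.8 kcal/mol, about the same.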